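Student: How high is the barrier of this step, and what does that number depend on?

Tutor: The drawing comes first: `O=[N+]([O-])/[CH:4]=[CH:2]/[CH:5]=[CH2:9].CC(=O)OC[CH:1]=[O:8]>>CC(=O)OC[C@H:1]1[CH2:9][CH:5]=[CH:2][C@@H:4]([N+](=O)[O-])[O:8]1`. A nitro group sits on C4, which is joined to C2. C2 is joined to C5, and C5 is joined to the methylene end C9. An acetoxymethyl group sits on the aldehyde carbon C1, which carries a double bond to O8. As drawn, from left to right, this step is a hetero-Diels-Alder reaction of a diene with a heterodienophile.

Two bonds form, C9-C1 and C4-O8. C1-O8 drops to a single bond, C9-C5 drops to a single bond, C2-C4 drops to a single bond and C5-C2 rises to a double bond. At the transition state the reacting atoms form a ring of six atoms, in the endo arrangement with acetoxymethyl as the reference group.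

A blind forecaster reasoned that the carbonyl partner would be harder to bring in than a carbon-carbon partner because its pi bond would be strong and the new carbon-oxygen bond would be weaker than a carbon-carbon bond, though the second premise is mistaken, as the two kinds of single bond are typically about equally strong. The forecaster judged that the nitro group would activate the diene, probably mistakenly, since an acceptor usually deactivates a diene towards an electron-poor partner such as this aldehyde. It reasoned that two pi bonds would become two single bonds, one of them carbon-oxygen. It argued that the new ether linkage would offset the lost conjugation of the diene, so that the step should release energy.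

Now for the height. From here on, energies are given in electronic energy at ωB97M-V/def2-TZVP//B3LYP-D3(BJ)/def2-SVP in the gas phase and a barrier is counted from the separated molecules, unless something else is named. The calculation gives a 26.6 kcal/mol barrier in electronic energy above the separated molecules at ωB97M-V/def2-TZVP//B3LYP-D3(BJ)/def2-SVP in the gas phase. The blind forecast of 23.0 kcal/mol for the barrier in electronic energy above the separated molecules at ωB97M-V/def2-TZVP//B3LYP-D3(BJ)/def2-SVP in the gas phase proved 3.6 kcal/mol too low.

From where do we count, though? The other zero is the complex that the two partners form, and the path has a 30.8 kcal/mol barrier in electronic energy above the complex of the two partners at ωB97M-V/def2-TZVP//B3LYP-D3(BJ)/def2-SVP in the gas phase.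

So one saddle point has two starting points, and the gap between them can be stated on its own. Counted from the complex of the two partners the barrier in electronic energy at B3LYP-D3(BJ)/def2-SVP in the gas phase is 7.4 kcal/mol higher than counted from the separated molecules. Keep basis-set superposition in mind: with a double-zeta basis, partners that sit close use each other's basis functions, so the complex and the saddle point both come out a few kcal/mol too low relative to the separated molecules.

Next, hold the structures fixed and change only the method. Keeping the structures of the saddle point and of the minima on both sides as B3LYP-D3(BJ)/def2-SVP gave them, the barrier in electronic energy above the separated molecules in the gas phase is 19.6 kcal/mol at B3LYP-D3(BJ)/def2-SVP, 19.8 kcal/mol at B3LYP-D3(BJ)/6-31G(d), 25.6 kcal/mol at B3LYP-D3(BJ)/def2-TZVP, 28.4 kcal/mol at ωB97X-D/def2-TZVP and 26.6 kcal/mol at ωB97M-V/def2-TZVP. Set against the method that made the structures, from B3LYP-D3(BJ)/def2-SVP to B3LYP-D3(BJ)/6-31G(d)//B3LYP-D3(BJ)/def2-SVP the barrier, counted from the separated molecules, moves by 0.2 kcal/mol: the two values count as about the same; both barriers are in electronic energy in the gas phase. The triple-zeta basis brings a second comparison: from B3LYP-D3(BJ)/def2-SVP to B3LYP-D3(BJ)/def2-TZVP//B3LYP-D3(BJ)/def2-SVP the barrier, counted from the separated molecules, rises by 6.0 kcal/mol; both barriers are in electronic energy in the gas phase. The third comparison is this one: from B3LYP-D3(BJ)/def2-SVP to ωB97X-D/def2-TZVP//B3LYP-D3(BJ)/def2-SVP the barrier, counted from the separated molecules, rises by 8.8 kcal/mol; both barriers are in electronic energy in the gas phase.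

Where does the step lead? The calculation finds a reaction energy that comes to -26.7 kcal/mol in electronic energy between the minima at the two ends of the path at ωB97M-V/def2-TZVP//B3LYP-D3(BJ)/def2-SVP in the gas phase. The method of the structures yields a reaction energy that comes to -24.3 kcal/mol in electronic energy between the minima at the two ends of the path at B3LYP-D3(BJ)/def2-SVP in the gas phase. The step ends on a reaction energy that comes to -30.8 kcal/mol in electronic energy between the separate, relaxed molecules of the two sides at ωB97M-V/def2-TZVP//B3LYP-D3(BJ)/def2-SVP in the gas phase. The blind forecast of -12.0 kcal/mol for the reaction energy in electronic energy between the separate, relaxed molecules of the two sides at ωB97M-V/def2-TZVP//B3LYP-D3(BJ)/def2-SVP in the gas phase proved 18.8 kcal/mol too high.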